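Which bonds have to be made and broken, atom label by atom label, in `N#CC[N:1]=[N+:3]=[N-:8].C[C:5]#[C:2]C#N>>C[c:5]1[n:1](CC#N)[n:3][n:8][c:2]1C#N`? As drawn, from left to right, this step is a 1,3-dipolar cycloaddition of an azide to an alkyne.

Two bonds form: N1-C5 and N8-C2. Neither partner has a connection that breaks. N1-N3 and N3-N8 are drawn as double bonds in the azide, and C5-C2 is drawn as a triple bond in the alkyne. All three connections remain in the product, where they are ring bonds.

What does the azide bring to the step? The molecule `N#CC[N:1]=[N+:3]=[N-:8]` is a chain of three nitrogen atoms, in the order N1, N3, N8. N3 carries a formal positive charge and N8 a formal negative charge. N1 bears the one substituent, a methylene carbon that carries a cyano group. N8 is the open end of the chain and bears nothing further.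

What does the alkyne bring? The molecule `C[C:5]#[C:2]C#N` has two different ends. C5 bears a methyl group and C2 bears a cyano group, itself joined directly to the triple bond.

Which end meets which? As drawn, the nitrogen end with the substituent, N1, bonds to the methyl-bearing C5. The bare nitrogen end, N8, bonds to the cyano-bearing C2.

What is new in the product? The molecule `C[c:5]1[c:2](C#N)[n:8][n:3][n:1]1CC#N` has a ring of five atoms, three nitrogens and two carbons, closed by the two new bonds. The formal charges of the azide are gone. N1 now bears its cyanomethyl group and C5, which keeps its methyl group, while N8 bears C2.

Counted from the separated molecules: electronic energies, gas phase, geometries from B3LYP-D3(BJ)/def2-SVP throughout. This step's barrier is 15.6 kcal/mol at B3LYP-D3(BJ)/def2-SVP and 20.4 kcal/mol at ωB97M-V/def2-TZVP: it moves by +4.8 kcal/mol. The class's own record, 125 steps computed alike: a median move of +5.8 kcal/mol, eight of ten from +5.1 kcal/mol to +6.7 kcal/mol: this step lies under the lower end of that span. For a next step of this class computed alike: add the class's median to the barrier at B3LYP-D3(BJ)/def2-SVP and allow for 0.9 kcal/mol: so near the sum came to the barrier at ωB97M-V/def2-TZVP in eight of ten or more of these steps. This step's own sum, 21.4 kcal/mol, misses its barrier at ωB97M-V/def2-TZVP by 1.0 kcal/mol: more than the allowance.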